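At the reactant end of the path stands `C1N[C@@H:2]([CH:3]=[O:4])[C@H:7]1[OH:9]`, a four-membered ring built from one nitrogen and three carbons. Ring carbon C2 carries an aldehyde group, made up of C3 and O4. The neighbouring ring carbon C7 carries a hydroxyl group, made up of O9 and H9. The product, `C(N[CH:2]=[CH:3][OH:4])[CH:7]=[O:9]`, is an open chain, so the ring has been opened in the course of the reaction.

A comparison of the two drawn structures gives the list of changes. O9-H9 breaks. O4-H9 forms. The hydrogen therefore passes from the hydroxyl oxygen to the aldehyde oxygen. C7-C2 breaks, and this is the bond whose loss opens the ring. O9-C7 rises to a double bond, which leaves a new aldehyde at C7. C2-C3 rises to a double bond. C3-O4 drops to a single bond, which turns the old aldehyde into an enol attached to nitrogen. The atoms H9, O9, C7, C2, C3 and O4 are the ones involved, and in the transition state they form a ring of six atoms.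

The drawings leave several questions open. Does the path pass through one stage or through several? Where on the path does the transition state lie? How do the two bonds to H9 stand relative to each other at that point? How high is the barrier?

Two conventions are needed for what comes next. For the bonds, the bond orders are of Wiberg's kind, in the IAO basis. For the energies, unless something else is named, an energy here is an electronic energy at B3LYP-D3(BJ)/def2-SVP in the gas phase, and a barrier is counted from the minimum at the reactant end of the path.

The place to look at the start of the stretch is the gap between H9 and O4, alongside the ring bond between C7 and C2: the calculation gives that at 1% of the stretch of the path in which the bonds change the electronic energy at B3LYP-D3(BJ)/def2-SVP in the gas phase is 3.9 kcal/mol above the minimum at the reactant end of the path, with O4-H9 at 1.91 Å (bond order 0.06), O9-H9 at 0.97 Å (0.81), C7-C2 at 1.60 Å (0.89).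

On the number of stages, the calculation finds that the path runs in one stage. As for the place of the saddle point, the transition state lies at 60% of the stretch of the path in which the bonds change. The position of H9 between its two oxygens and the opening of the ring bond are the things to examine there, and the calculation gives that at 60% of the stretch of the path in which the bonds change the electronic energy at B3LYP-D3(BJ)/def2-SVP in the gas phase is 19.4 kcal/mol above the minimum at the reactant end of the path, with O4-H9 at 1.32 Å (bond order 0.32), O9-H9 at 1.11 Å (0.53), C7-C2 at 2.15 Å (0.41). For the two bonds to hydrogen the finding is that at the transition state, O9-H9 and O4-H9 are about equally far along. Measured over all the changing bonds, judged by how far the bond changes have come, the transition state is central.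

The midpoints of the individual changes are located separately by the calculation. For the ring bond, C7-C2 is half changed at 58% of the stretch of the path in which the bonds change. For the bond to the hydroxyl oxygen, O9-H9 is half changed at 63% of that stretch, and for the bond to the aldehyde oxygen, O4-H9 is half changed at 63% of that stretch.

The height of the saddle point is the remaining question. The calculation gives a barrier of 19.4 kcal/mol in electronic energy above the minimum at the reactant end of the path at B3LYP-D3(BJ)/def2-SVP in the gas phase. A single-point energy on the same geometries gives a barrier of 25.9 kcal/mol in electronic energy above the minimum at the reactant end of the path at ωB97M-V/def2-TZVP//B3LYP-D3(BJ)/def2-SVP in the gas phase.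

Beyond the saddle point the things to look at are the new bond from O4 to H9, the remaining contact of H9 with O9, and the separation of the two former ring carbons; near the product end the calculation gives that at 97% of the stretch of the path in which the bonds change the electronic energy at B3LYP-D3(BJ)/def2-SVP in the gas phase is 4.4 kcal/mol above the minimum at the reactant end of the path, with O4-H9 at 1.00 Å (bond order 0.73), O9-H9 at 1.63 Å (0.13), C7-C2 at 2.46 Å (0.07).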